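What can the drawing tell on its own? The molecule `C/[N+:6]([O-:3])=[CH:5]/c1cccc(C(F)(F)F)c1` carries a methyl group on N6 and an aryl ring on C5, and `C[C:1]#[CH:9]` carries a methyl group on C1 and a hydrogen on C9. The reaction as drawn is `C/[N+:6]([O-:3])=[CH:5]/c1cccc(C(F)(F)F)c1.C[C:1]#[CH:9]>>C[N:6]1[O:3][CH:9]=[C:1](C)[C@H:5]1c1cccc(C(F)(F)F)c1`: C5-C1 forms, O3-C9 forms, and a ring of five atoms closes.

Where does the change sit? The reacting atoms stay as they are. The trifluoromethyl group on the aryl ring gives way to a methoxy group in `COc1cccc(/[CH:5]=[N+:6](/C)[O-:3])c1`, at the position meta to the ring carbon bonded to C5.

What should so remote a group do? The forecaster reasoned that a meta group could act on C5 only by induction through the ring. It expected the trifluoromethyl group to make C5 more electrophilic and the methoxy group to do so to a lesser degree. The forecaster judged that the meta placement would weaken this effect. The forecaster concluded that the two barriers would come out the same, with the trifluoromethyl member marginally favoured.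

Unless something else is named, an energy here is an electronic energy at ωB97M-V/def2-TZVP on geometries from B3LYP-D3(BJ)/def2-SVP in the gas phase and a barrier is counted from the separated molecules. On the two barriers side by side, the blind forecast that the two barriers would come out about the same does not hold: the barrier in electronic energy above the separated molecules at ωB97M-V/def2-TZVP//B3LYP-D3(BJ)/def2-SVP in the gas phase for the 3-methoxyphenyl member, 18.8 kcal/mol, is higher than that for the 3-(trifluoromethyl)phenyl member, 17.4 kcal/mol. The blind forecast of 0.6 kcal/mol for the gap between the two barriers in electronic energy above the separated molecules at ωB97M-V/def2-TZVP//B3LYP-D3(BJ)/def2-SVP in the gas phase came out 0.8 kcal/mol too small.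

How large is the gap to be reckoned with? The barrier in electronic energy above the separated molecules at ωB97M-V/def2-TZVP//B3LYP-D3(BJ)/def2-SVP in the gas phase of the 3-methoxyphenyl member lies 1.4 kcal/mol above that of the 3-(trifluoromethyl)phenyl member.

What has to be known next is the state of the forming bonds at each saddle point. The bond orders are of Wiberg's kind, in the IAO basis, at B3LYP-D3(BJ)/def2-SVP. The varied ring hangs on C5. The bond to ask about then is C5-C1, with O3-C9 beside it. Does either of them get there sooner in either member? O3-C9 and C5-C1 are about equally far along at the transition state of the 3-(trifluoromethyl)phenyl member, and at the transition state of the 3-methoxyphenyl member, O3-C9 and C5-C1 are about equally far along. Do the two members differ in these shares? The two members are about the same in the mean share of their change in bond order that the two forming bonds have made, the share of its change in bond order that C5-C1 has made, the share of its change in bond order that O3-C9 has made and the synchronicity, all at the transition state.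

And where on the path does each saddle point sit? The transition state is early in both members.

Where does the step end? The reaction energy in electronic energy between the separate, relaxed molecules of the two sides at ωB97M-V/def2-TZVP//B3LYP-D3(BJ)/def2-SVP in the gas phase for the 3-(trifluoromethyl)phenyl member, -45.1 kcal/mol, and that for the 3-methoxyphenyl member, -44.5 kcal/mol, are about the same.

What does a second level of theory give for the same two barriers? The barrier in electronic energy above the separated molecules at B3LYP-D3(BJ)/def2-SVP in the gas phase for the 3-methoxyphenyl member, 14.7 kcal/mol, is higher than that for the 3-(trifluoromethyl)phenyl member, 13.1 kcal/mol.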